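`N/[CH:1]=[C:9](/O)[N:7]=[CH2:5]`

Which bonds among C1, C5, N7 and C9 have to be made and broken on the way from left to right in `N/[CH:1]=[C:9](/O)[N:7]=[CH2:5]>>N[C@H:1]1[CH2:5][N:7]=[C:9]1O`? In this step a carbon-carbon bond forms, a carbon-nitrogen single bond becomes a double bond, a carbon-carbon double bond becomes a single bond and a carbon-nitrogen double bond becomes a single bond; the steps of its class, steps that start from one molecule, taken from a public data set and computed anew, all share this pattern of bonds between the same elements. The class takes in which changing bonds share an atom and leaves out all else in a structure; in size the members go up to 10 non-hydrogen atoms.

The reactant is an open chain with no ring in it. Its backbone runs C1, C9, N7, C5, with a double bond at each end and a single bond in the middle. C1 carries an amino group and one hydrogen. C9 carries a hydroxyl group and stands between C1 and N7. N7 carries no hydrogen and has only its two backbone neighbours. C5 is a methylene end with two hydrogens. C1 and C5 stand three bonds apart along the backbone. C1-C5 forms between the two ends of that backbone, as a new carbon-carbon bond. C9-C1 drops to a single bond, C9-N7 rises to a double bond, and C5-N7 drops to a single bond. At the saddle point the reacting atoms form a ring of four atoms. The product is a closed ring of four atoms. In it C1 bears the amino group, one hydrogen and two ring carbons, and it is drawn as a stereocentre. C5 is a ring methylene, and C9 bears the hydroxyl group and a double bond to N7.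

The two barriers told here count from the minimum at the reactant end of the path; in this class one molecule passes through the saddle point; all at B3LYP-D3(BJ)/def2-SVP in the gas phase, the geometries and harmonic frequencies too. At absolute zero the vibrations still hold energy, the zero-point energy; its change up to the saddle point corrects the electronic barrier. In electronic energy the barrier is 43.5 kcal/mol, with zero-point energy 43.1 kcal/mol: this step's correction comes to -0.4 kcal/mol. Over 190 counted steps of the class: a median correction of -0.9 kcal/mol, -1.7 kcal/mol to -0.4 kcal/mol for four in five; this step's correction lies at the upper end of that range. With 0.9 kcal/mol taken off, the electronic barrier met the barrier with zero-point energy within 0.8 kcal/mol in at least four of five counted steps; the same serves for a further step of the class. Tried on this step: 43.5 kcal/mol with 0.9 kcal/mol taken off comes to 42.6 kcal/mol; the calculation gives 43.1 kcal/mol: 0.5 kcal/mol off, inside the margin.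

How often such an estimate holds was counted on some computed cases of the class; for further cases it may hold less often.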